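`CC[C:5]#[N+:2][CH2-:3].C[C:6](C)=[CH:8]C(F)(F)F>>CC[C:5]1=[N:2][CH2:3][C@@H:8](C(F)(F)F)[C:6]1(C)C` is the trifluoromethyl member, `CC[C:5]#[N+:2][CH2-:3].CC[CH:8]=[C:6](C)C>>CC[C:5]1=[N:2][CH2:3][C@@H:8](CC)[C:6]1(C)C` the ethyl member.

The pair shown is made of two reactions of a single class: each time, from left to right as drawn, a 1,3-dipolar cycloaddition of a nitrile ylide to an alkene.

Same in both members: the ylide on the left, with an ethyl group on C5, then N2, then the methylene end C3; N2 carries the positive formal charge, C3 the negative one. The alkene partner has two methyl groups on C6 and a double bond from C6 to C8 in both members. The right-hand side is one molecule in each member, with a five-membered ring. Read round that ring: C5, N2, C3, C8, C6, and back to C5. Two new bonds close it, C5-C6 and C3-C8. No bond is gone outright. C6-C8 drops to a single bond, the triple bond of the ylide stands as a double bond in the ring, and the formal charges are gone. The one changed group is the substituent on C8: a trifluoromethyl group in the trifluoromethyl member, an ethyl group in the ethyl member. The ethyl on C5 is a separate group and is not the one meant. On the left the changed group sits on the alkene carbon C8, on the right on the ring carbon C8, so on each side it stands directly on an atom whose bonds change.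

The four numbers rest on the structures optimised in the gas phase; either member's reaction energy is a difference between the separate, relaxed molecules of the two sides: right-hand side less left-hand side; only the medium changes; the reaction energies stay electronic and at B3LYP-D3(BJ)/def2-SVP; lower means further towards the negative; at 1.0 kcal/mol or less apart, two reaction energies are too close to call.

The reaction energies in the gas phase are -72.2 kcal/mol (the trifluoromethyl member) and -69.4 kcal/mol (the ethyl member): the trifluoromethyl member is lower in reaction energy by 2.8 kcal/mol.

In a conductor-like polarizable continuum model of acetonitrile the trifluoromethyl member shows a reaction energy of -71.3 kcal/mol, the ethyl member one of -69.2 kcal/mol; the two differ by 2.1 kcal/mol, with the trifluoromethyl member the lower.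

The ethyl member's reaction energy less the trifluoromethyl member's equals the energy of an exchange on paper, in which the ethyl member's reaction runs forwards and the trifluoromethyl member's backwards.

From the gas phase to the conductor-like model of acetonitrile, +0.9 kcal/mol is the shift of the trifluoromethyl member's reaction energy and +0.2 kcal/mol that of the ethyl member's; that takes the difference from +2.8 kcal/mol to +2.1 kcal/mol: a change of 0.7 kcal/mol.

In this class, where 328 pairs of 315 reactions are counted, the median sizes are 0.5 kcal/mol for the shift of a reaction energy and 0.4 kcal/mol for the change of a difference; in eight pairs out of ten the change stays at 0.7 kcal/mol or less; for the 225 pairs that can be ranked in the gas phase, the ranking in the conductor-like model of acetonitrile is the same in 216, reversed in none and too close to call in 9; the pairs counted for the class include this pair.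

In the case of one more pair from this class, the difference in the gas phase serves as the estimate in the conductor-like model of acetonitrile, to within 0.7 kcal/mol eight times out of ten; the lower member stays the lower in 216 of 225 pairs that can be ranked; a difference changes by 0.4 kcal/mol in the median, a reaction energy on its own shifts by 0.5 kcal/mol: more, though not twice as much; whether the continuum model is right in itself, these counts do not say.

Held against that rule, this pair's difference changes by 0.7 kcal/mol, within the rule's 0.7 kcal/mol; the trifluoromethyl member stays the lower member, in the gas phase and in the conductor-like model of acetonitrile.

How often such an estimate holds was counted on some computed cases of the class; for further cases it may hold less often.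

With the geometries unchanged, a better level, ωB97M-V/def2-TZVP, gives gas-phase reaction energies of -78.4 kcal/mol for the trifluoromethyl member and -76.9 kcal/mol for the ethyl member. In acetonitrile, by the same solvent shifts as above, they become -77.5 kcal/mol for the trifluoromethyl member and -76.7 kcal/mol for the ethyl member, so there the two reaction energies are too close to rank.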